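`C/[N:5]=[N+:9](\C)[N-:6]C(=O)C(F)F.FC(F)[C:3]#[CH:7]`

Two bonds have to be made in this step, N5-C7 and N6-C3, and no bond has to break outright. The reaction as drawn is `C/[N:5]=[N+:9](\C)[N-:6]C(=O)C(F)F.FC(F)[C:3]#[CH:7]>>C[N:5]1[N:9](C)[N:6](C(=O)C(F)F)[C:3](C(F)F)=[CH:7]1`. The step drawn here, read from left to right, is a 1,3-dipolar cycloaddition of an azimine to an alkyne.

In the left-hand partner three nitrogen atoms stand in a chain: N5, N9 and N6. N5 carries a methyl group and is joined to N9 by a double bond. N9 carries the second methyl group and the formal positive charge. N6 carries the formal negative charge and the difluoroacetyl group. In the other partner C3 and C7 are joined by a triple bond; C3 bears the difluoromethyl group and C7 bears a hydrogen. In the product N5 is joined to C7 and N6 to C3. The product ring has five members: N5, N9, N6, C3 and C7. As drawn, N5-N9 drops to a single bond, C7-C3 has become a double bond, and the formal charges are gone. N9-N6 is drawn single on both sides.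

Two matters stay open. Where along the path does the transition state lie, and how high does it stand? And do the two new bonds change together, or one after the other?

Two conventions apply to all that comes next. The level is B3LYP-D3(BJ)/def2-SVP in the gas phase and the energies are given in electronic energy, unless something else is named; a barrier is counted from the complex of the two partners. By bond order is meant the Wiberg bond order in the IAO basis, by charge the IAO charge.

The place to look at is the saddle point of the path, where the reacting atoms form a ring of five atoms. The distances of interest there run between the nitrogen ends of the chain and the two alkyne carbons. The transition state comes at 43% of the stretch of the path in which the bonds change. At 43% of the stretch of the path in which the bonds change the electronic energy at B3LYP-D3(BJ)/def2-SVP in the gas phase is 12.1 kcal/mol above the complex of the two partners, with N5-C7 at 2.08 Å (bond order 0.37), N6-C3 at 2.22 Å (0.27). Judged by how far the bond changes have come, the transition state is early. The climb comes out as a 12.1 kcal/mol barrier in electronic energy above the complex of the two partners at B3LYP-D3(BJ)/def2-SVP in the gas phase. Beside it stands a 15.2 kcal/mol barrier in electronic energy above the complex of the two partners at ωB97M-V/def2-TZVP//B3LYP-D3(BJ)/def2-SVP in the gas phase.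

Now for the manner of the change. At what point of the stretch does each new bond reach the midpoint of its change? N5-C7 is half changed at 55% of the stretch of the path in which the bonds change. N6-C3 is half changed at 63% of that stretch. As to the shape of the whole process, along the path the bonds change in one stage.

The same two distances are the ones to read again at the close of the stretch in which the bonds change, with the five ring atoms still the atoms in view. At 100% of the stretch of the path in which the bonds change the electronic energy at B3LYP-D3(BJ)/def2-SVP in the gas phase is 30.8 kcal/mol below the complex of the two partners, with N5-C7 at 1.44 Å (bond order 1.10), N6-C3 at 1.58 Å (0.89).

The point at 100% of that stretch is not the path's end: its energy stands 29.1 kcal/mol above the minimum at the product end of the path. The calculation gives a reaction energy of -59.9 kcal/mol in electronic energy between the minima at the two ends of the path at B3LYP-D3(BJ)/def2-SVP in the gas phase.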